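When `COC[N:8]=[N+:1]=[N-:5]` adds across the double bond of `[CH2:6]=[C:7](C)CC`, which nitrogen of the azide ends up bonded to the substituted carbon? The azide is a chain of three nitrogens: N8 carries the methoxymethyl group, N1 stands in the middle with a formal positive charge, and N5 is the terminal atom with a formal negative charge. The alkene has two different ends: C7 carries a methyl and an ethyl group, and C6 is a methylene end. With labels, the partners read `COC[N:8]=[N+:1]=[N-:5]` and `CC[C:7](C)=[CH2:6]`.

Two orientations are open, and each closes a five-membered ring through two new bonds. On the path with the substituted carbon at substituted nitrogen, `COC[N:8]=[N+:1]=[N-:5].CC[C:7](C)=[CH2:6]>>CC[C@:7]1(C)[N:8](COC)[N:1]=[N:5][CH2:6]1`, N8-C7 forms and N5-C6 forms. The ring of the product `CC[C@@:7]1(C)[CH2:6][N:5]=[N:1][N:8]1COC` runs C7, N8, N1, N5, C6, so the carbon with the methyl and ethyl groups is bonded to the nitrogen with the methoxymethyl group. On the path with the substituted carbon at terminal nitrogen, `COC[N:8]=[N+:1]=[N-:5].CC[C:7](C)=[CH2:6]>>CC[C@:7]1(C)[N:5]=[N:1][N:8](COC)[CH2:6]1`, N8-C6 forms and N5-C7 forms. The ring of the product `CC[C@@:7]1(C)[CH2:6][N:8](COC)[N:1]=[N:5]1` runs C7, N5, N1, N8, C6, so the nitrogen with the methoxymethyl group is bonded to the methylene carbon. On either path, N8-N1 and C6-C7 each drop to a single bond. The atoms are the same and the partners of the new bonds differ. What do the new bonds look like at each transition state, and how high does each barrier stand?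

For the bonds, bond orders are Wiberg bond orders in the IAO basis, at B3LYP-D3(BJ)/def2-SVP. At the transition state of the path with the substituted carbon at substituted nitrogen, the reacting atoms form a ring of five atoms, and the optimised structure has N8-C7 at 2.23 Å and N5-C6 at 2.13 Å at the transition state of the substituted carbon at substituted nitrogen path. N8-C7 stands at 28% of its change in bond order, and N5-C6 stands at 37% of its change in bond order.

The path with the substituted carbon at terminal nitrogen also has a ring of five reacting atoms at its transition state, with N8-C6 at 2.16 Å and N5-C7 at 2.16 Å at the transition state of the substituted carbon at terminal nitrogen path. N8-C6 stands at 33% of its change in bond order, and N5-C7 stands at 35% of its change in bond order.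

Next comes the height of the two barriers. Unless something else is named, an energy here is an electronic energy at ωB97M-V/def2-TZVP on geometries from B3LYP-D3(BJ)/def2-SVP in the gas phase, and a barrier is counted from the separated molecules. In the calculation, from the substituted carbon at terminal nitrogen path to the substituted carbon at substituted nitrogen path the barrier in electronic energy above the separated molecules at ωB97M-V/def2-TZVP//B3LYP-D3(BJ)/def2-SVP in the gas phase goes down by 1.1 kcal/mol, from 21.9 kcal/mol to 20.8 kcal/mol. The substituted carbon at substituted nitrogen path is favoured over the substituted carbon at terminal nitrogen path, of the paths computed.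

Where do the two transition states differ in shape? At the new bonds, N8-C7 at the transition state of the substituted carbon at substituted nitrogen path, 2.23 Å, is longer than N5-C6, 2.13 Å, whereas N8-C6 at the transition state of the substituted carbon at terminal nitrogen path, 2.16 Å, and N5-C7, 2.16 Å, are about the same. And where along the way from the partners to the ring do they stand? The transition state is early in both paths.

How do the two products compare with the starting molecules? For the two rings, the reaction energy in electronic energy between the separate, relaxed molecules of the two sides at ωB97M-V/def2-TZVP//B3LYP-D3(BJ)/def2-SVP in the gas phase on the substituted carbon at terminal nitrogen path, -33.5 kcal/mol, is lower than that on the substituted carbon at substituted nitrogen path, -32.2 kcal/mol.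

Beside the gap in the barriers stands a second comparison of the two paths, in which the barrier in electronic energy above the separated molecules at B3LYP-D3(BJ)/def2-SVP in the gas phase on the substituted carbon at terminal nitrogen path, 15.3 kcal/mol, is higher than that on the substituted carbon at substituted nitrogen path, 13.7 kcal/mol.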